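`N#C[C@@H:6]1[CH:8]=[C:7](C(F)(F)F)[O:9]1`

A cyano group sits on C6 and a trifluoromethyl group on C7 in the reaction `N#C[C@@H:6]1[CH:8]=[C:7](C(F)(F)F)[O:9]1>>N#C/[CH:6]=[CH:8]/[C:7](C(F)(F)F)=[O:9]`. The step drawn here, read from left to right, is a four-electron ring opening of a 2H-oxete. The reactant, `N#C[C@@H:6]1[CH:8]=[C:7](C(F)(F)F)[O:9]1`, is a four-membered ring of three carbons and one oxygen, with one carbon-carbon double bond inside the ring. Read around the ring by its labels, C6 is bonded to O9 and to C8, C8 is double-bonded to C7, and C7 is bonded back to O9. C6 is the saturated ring carbon: outside the ring it carries one hydrogen and the cyano group, and it is drawn with a defined configuration. C8 carries one hydrogen and nothing else outside the ring. C7 has no hydrogen, and its one substituent is the trifluoromethyl group. O9 bears no substituent and links C6 to C7. The cyano group therefore stands directly on one end of the bond that is to break, while the trifluoromethyl group stands on the ring carbon that shares O9 with C6.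

The product, `N#C/[CH:6]=[CH:8]/[C:7](=[O:9])C(F)(F)F`, has no ring. It is an open chain that runs from the cyano group through C6, C8 and C7 to the trifluoromethyl group, with O9 now a carbonyl oxygen on C7. It is a trifluoromethyl ketone, and its carbonyl carbon is joined to a carbon-carbon double bond that carries the cyano group at its other end. That double bond is drawn trans, with the cyano group and C7 on opposite sides of it. C6 and C8 each keep their one hydrogen.

Reactant and product are isomers, with no atom gained or lost. O9-C6 breaks, and this opens the ring. O9-C7 rises to a double bond. C8-C6 rises to a double bond. C7-C8 drops to a single bond. Every ring bond of the reactant is thus among the changes, and no new pair of atoms becomes bonded. The bonds to the cyano group, the trifluoromethyl group and the two hydrogens appear on both sides as drawn.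

Energies are electronic, at B3LYP-D3(BJ)/def2-SVP in the gas phase, counted from the minimum at the reactant end of the path; how far a bond has come means the share made of its change in Wiberg bond order between the path's two ends. This step's barrier is 21.9 kcal/mol and its reaction energy -33.2 kcal/mol. At the saddle point O9-C6 measures 1.95 Å (bond order 0.54). The breaking bond has come 44% of its way at the saddle point; the 224 steps of its class computed alike show a median of 48%, eight of ten between 45% and 57%: this step lies at the lower edge of that span, within a point of its end. Up to a reaction energy of -27.5 kcal/mol, their median, these steps make up the more downhill half, with saddle points at a median of 48%; the other half at 51%: 3 points apart, the more downhill half the less far along, but step by step the tie is weak (a correlation of +0.29 between reaction energy and progress; under +0.50): in this class the two halves do not part clearly; this step is of the more downhill half. Three classes, computed alike and ordered by their median reaction energies, each with that median and, behind it, the median of how far the bonds have come at its saddle points: a diimide reduction of an alkyne, 72 steps: -89.3 kcal/mol, 15%; this step's class, 224 steps: -27.5 kcal/mol, 48%; a 1,3-borotropic shift of an allylboron compound, 142 steps: +4.5 kcal/mol, 54%. Within 9 points of the median of this step's class: there lie eight of ten or more of its steps, and so much a next step of the class has to allow for.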